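How high is the barrier of the step `C[NH:1][C@@:9](N)(O)C[CH:2]=[CH2:6]>>C[NH:1][CH2:6][C@@H:2]1C[C@:9]1(N)O` at each of two levels of theory, and where does it stand among the steps of its class? In the reactant, C9 is a saturated carbon with four different groups on it: the methylamino nitrogen N1, an amino group, a hydroxyl group and a methylene group, and that methylene links C9 to C2, the inner carbon of a terminal vinyl group whose outer carbon is C6. What changes in this step is this: a carbon-carbon bond forms, a carbon-nitrogen bond forms, a carbon-nitrogen bond breaks and a carbon-carbon double bond becomes a single bond; the class of this step holds steps that start from one molecule, taken from two public data sets and computed anew, that share one pattern of such changes with it. For the class it counts which bonds change and which of them share an atom, nothing else in the molecule; no member has more than 10 non-hydrogen atoms. The step starts from one open-chain molecule and gives one isomer of it. N1 bears a methyl group and one hydrogen, C2 bears one hydrogen and C6 bears two. The bond C9-N1 breaks, and N1 gains a new bond to the terminal vinyl carbon: N1-C6 forms. C9 gains a new bond to the inner vinyl carbon, C9-C2, and C2-C6 drops to a single bond. The product `C[NH:1][CH2:6][C@@H:2]1C[C@:9]1(N)O` is a cyclopropane, its ring made of C9, C2 and the methylene between them. In it C9 carries the amino and hydroxyl groups, and C2 carries a side chain that ends in the secondary amine at N1. Counted from the minimum at the reactant end of the path: electronic energies, gas phase, geometries from B3LYP-D3(BJ)/def2-SVP throughout. -0.9 kcal/mol: by so much this step's barrier moves from M06-2X/def2-TZVP, 68.0 kcal/mol, to ωB97M-V/def2-TZVP, 67.1 kcal/mol. The 182 steps of its class computed alike show -1.1 kcal/mol in the median for that change, eight of ten between -2.2 kcal/mol and -0.2 kcal/mol: this step lies inside that span. Take the barrier at M06-2X/def2-TZVP of a next step computed alike and add the median of its class; the barrier at ωB97M-V/def2-TZVP should lie within 1.1 kcal/mol of that: the sum lay that near in eight of ten or more of the steps counted. Taken as it is, this step's barrier at M06-2X/def2-TZVP misses the one at ωB97M-V/def2-TZVP by 0.9 kcal/mol; once the median is added the distance is 0.2 kcal/mol (the sum: 66.9 kcal/mol): within the allowance. This step is itself among the 182 steps counted.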